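Start with the drawing: `C[C:3]([CH3:4])=[CH:8]/[C:6](C)=[N:9]/c1ccccc1F>>C[C:3](=[CH2:4])/[CH:8]=[C:6](/C)[NH:9]c1ccccc1F`. On the left, C3 bears two methyl groups, and one of them is C4, which carries H4. C3 is double-bonded to C8, a carbon with a single hydrogen of its own. C8 is joined to C6, which bears another methyl group and is double-bonded to N9. N9 carries a phenyl ring with a fluorine beside the point of attachment. Reading across to the right, the H4-N9 bond forms and H4-C4 breaks. C4-C3 rises to a double bond and C8-C6 rises to a double bond, while C3-C8 drops to a single bond and C6-N9 drops to a single bond.

The step drawn here, read from left to right, is a [1,5] sigmatropic shift of hydrogen from a methyl group, cis to the imine carbon and facing the lone pair of nitrogen, to the nitrogen of a 1-azadiene, giving a dienamine.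

The forecaster reasoned that a strong carbon-hydrogen bond on a plain methyl group must stretch considerably before the nitrogen can take the hydrogen. It thought that nitrogen at the receiving end would ease the climb somewhat against an all-carbon chain, since the new nitrogen-hydrogen bond should be strong. It also expected the imine to make the departing carbon-hydrogen bond a little more acidic. For the overall balance, the forecaster reasoned that an imine should be steadier than its enamine tautomer. It expected the loss of alkyl substitution on the alkene to cost further. It thought that conjugation of the nitrogen lone pair with the diene and the ring would pay part of this back. The forecaster concluded that the step should be uphill.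

How high is the climb? For the energies that come next, unless something else is named, an energy here is an electronic energy at ωB97M-V/def2-TZVP on geometries from B3LYP-D3(BJ)/def2-SVP in the gas phase and a barrier is counted from the reactant at its lowest located minimum. The saddle point stands at a barrier of 29.7 kcal/mol above the reactant at its lowest located minimum, in electronic energy at ωB97M-V/def2-TZVP//B3LYP-D3(BJ)/def2-SVP in the gas phase. On the height of that saddle point, the blind forecast of 33.0 kcal/mol for the barrier in electronic energy above the reactant at its lowest located minimum at ωB97M-V/def2-TZVP//B3LYP-D3(BJ)/def2-SVP in the gas phase proved 3.3 kcal/mol too high.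

Now keep the structures and swap the method. One set of structures, the saddle point and the minima on both sides as optimised at B3LYP-D3(BJ)/def2-SVP, gives a barrier in electronic energy above the reactant at its lowest located minimum in the gas phase of 26.0 kcal/mol at B3LYP-D3(BJ)/def2-SVP, 30.3 kcal/mol at B3LYP/6-31G(d), 27.5 kcal/mol at B3LYP-D3(BJ)/def2-TZVP, 24.0 kcal/mol at PBE0-D3(BJ)/def2-SVP and 29.7 kcal/mol at ωB97M-V/def2-TZVP. Each swap can also be read as a shift. To begin with, set against B3LYP-D3(BJ)/def2-SVP, B3LYP/6-31G(d)//B3LYP-D3(BJ)/def2-SVP raises the barrier, counted from the reactant at its lowest located minimum, by 4.3 kcal/mol; both barriers are in electronic energy in the gas phase. Next, set against B3LYP-D3(BJ)/def2-SVP, B3LYP-D3(BJ)/def2-TZVP//B3LYP-D3(BJ)/def2-SVP raises the barrier, counted from the reactant at its lowest located minimum, by 1.5 kcal/mol; both barriers are in electronic energy in the gas phase. Then, set against B3LYP-D3(BJ)/def2-SVP, PBE0-D3(BJ)/def2-SVP//B3LYP-D3(BJ)/def2-SVP lowers the barrier, counted from the reactant at its lowest located minimum, by 2.0 kcal/mol; both barriers are in electronic energy in the gas phase.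

Last comes the medium around the molecule. With acetonitrile, at B3LYP-D3(BJ)/def2-SVP, in electronic energy, a conductor-like polarizable continuum model of acetonitrile in place of the gas phase moves the barrier, counted from the reactant at its lowest located minimum, by 0.0 kcal/mol: the two values count as about the same. Next, at B3LYP-D3(BJ)/def2-SVP, in electronic energy, the SMD (solvation model based on density) continuum model of acetonitrile in place of the gas phase moves the barrier, counted from the reactant at its lowest located minimum, by 0.2 kcal/mol: the two values count as about the same. For toluene, at B3LYP-D3(BJ)/def2-SVP, in electronic energy, a conductor-like polarizable continuum model of toluene in place of the gas phase moves the barrier, counted from the reactant at its lowest located minimum, by 0.0 kcal/mol: the two values count as about the same. Finally, at B3LYP-D3(BJ)/def2-SVP, in electronic energy, the SMD (solvation model based on density) continuum model of toluene in place of the gas phase moves the barrier, counted from the reactant at its lowest located minimum, by 0.2 kcal/mol: the two values count as about the same.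

The path ends at the dienamine `C=C(C)/C=C(/C)Nc1ccccc1F`. The step carries a 4.0 kcal/mol reaction energy between the minima at the two ends of the path, in electronic energy at B3LYP-D3(BJ)/def2-SVP in the gas phase. The same path has a 5.4 kcal/mol reaction energy between the minima at the two ends of the path, in electronic energy at ωB97M-V/def2-TZVP//B3LYP-D3(BJ)/def2-SVP in the gas phase. The step comes with a 5.5 kcal/mol reaction energy between the reactant and the product, each at its lowest located minimum, in electronic energy at ωB97M-V/def2-TZVP//B3LYP-D3(BJ)/def2-SVP in the gas phase. The blind forecast of 5.0 kcal/mol for the reaction energy in electronic energy between the reactant and the product, each at its lowest located minimum at ωB97M-V/def2-TZVP//B3LYP-D3(BJ)/def2-SVP in the gas phase proved 0.5 kcal/mol too low, which counts as a hit.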